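Which bonds have to be made and broken in `C[N:9]([CH:6]=O)[CH2:5]C>>C/[N:9]=[CH:5]\C.O=[CH2:6]`? C6-H5 forms, C5-H5 breaks, N9-C6 breaks, and C5-N9 rises to a double bond. Read the drawing with me. You start from `C[CH2:5][N:9](C)[CH:6]=O`, where N9 carries a methyl group, the formyl carbon C6 and also C5, which bears a methyl group of its own. Where does H5 go? It passes from C5 over to C6, and C6 departs with its oxygen as formaldehyde, `[CH2:6]=O`, while N9 and C5 remain joined in `C/[CH:5]=[N:9]\C`. At the saddle point the reacting atoms form a ring of four atoms: C5, H5, C6 and N9.

That saddle point and the minima on both sides were optimised at B3LYP-D3(BJ)/def2-SVP, and every other level you meet today is a single point on those geometries. Two questions are open. How high is the barrier? How far does the number differ from level to level?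

Begin with the level of the geometry. Unless something else is named, an energy here is an electronic energy at B3LYP-D3(BJ)/def2-SVP in the gas phase, and a barrier is counted from the minimum at the reactant end of the path. The step has to cross an 89.1 kcal/mol barrier in electronic energy above the minimum at the reactant end of the path at B3LYP-D3(BJ)/def2-SVP in the gas phase. It also carries a reaction energy of 42.1 kcal/mol in electronic energy between the minima at the two ends of the path at B3LYP-D3(BJ)/def2-SVP in the gas phase.

Now keep the basis set and take the next level. What do you read there? The calculation gives an 89.6 kcal/mol barrier in electronic energy above the minimum at the reactant end of the path at B3LYP/def2-SVP//B3LYP-D3(BJ)/def2-SVP in the gas phase. Beside it stands a reaction energy of 42.1 kcal/mol in electronic energy between the minima at the two ends of the path at B3LYP/def2-SVP//B3LYP-D3(BJ)/def2-SVP in the gas phase. Going from B3LYP-D3(BJ)/def2-SVP to B3LYP/def2-SVP//B3LYP-D3(BJ)/def2-SVP, in electronic energy in the gas phase, moves the barrier, counted from the minimum at the reactant end of the path, by 0.6 kcal/mol, which counts as about the same.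

Next, the functional and the basis set both change. Here you meet an 87.8 kcal/mol barrier in electronic energy above the minimum at the reactant end of the path at M06-2X/def2-TZVP//B3LYP-D3(BJ)/def2-SVP in the gas phase. With it comes a reaction energy of 40.3 kcal/mol in electronic energy between the minima at the two ends of the path at M06-2X/def2-TZVP//B3LYP-D3(BJ)/def2-SVP in the gas phase. Going from B3LYP-D3(BJ)/def2-SVP to M06-2X/def2-TZVP//B3LYP-D3(BJ)/def2-SVP, in electronic energy in the gas phase, lowers the barrier, counted from the minimum at the reactant end of the path, by 1.3 kcal/mol.

One level remains, on that same basis set with another functional. What does it give? The step now shows an 87.7 kcal/mol barrier in electronic energy above the minimum at the reactant end of the path at ωB97M-V/def2-TZVP//B3LYP-D3(BJ)/def2-SVP in the gas phase. Its companion is a reaction energy of 39.7 kcal/mol in electronic energy between the minima at the two ends of the path at ωB97M-V/def2-TZVP//B3LYP-D3(BJ)/def2-SVP in the gas phase. Going from B3LYP-D3(BJ)/def2-SVP to ωB97M-V/def2-TZVP//B3LYP-D3(BJ)/def2-SVP, in electronic energy in the gas phase, lowers the barrier, counted from the minimum at the reactant end of the path, by 1.3 kcal/mol.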